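I start where the forecaster started. On seeing the structures, the forecaster thought of a three-atom dipole adding across a double bond. I write the reaction down so the labels are fixed: `N#C[C:2]#[N+:1][O-:9].CC(=O)/[CH:4]=[CH:5]/Cl>>CC(=O)[C@H:4]1[C:2](C#N)=[N:1][O:9][C@@H:5]1Cl`. Names next: partner A is `N#C[C:2]#[N+:1][O-:9]`, which bears N1, C2 and O9, and partner B is `CC(=O)/[CH:4]=[CH:5]/Cl`, which bears C4 and C5.

What can I read off the drawing? C2-C4 forms. O9-C5 forms. No bond breaks. The product holds a ring of five atoms, with the acetyl group on C4, the chlorine on C5 and the cyano group on C2.

Now the forecaster's reasoning, kept brief. The forecaster judged both partners to be electron-poor, and it reasoned that the interaction would therefore be only weakly polarized. Such a pairing, it thought, should pass over an open, widely spaced transition state. The forecaster assumed that a bond from carbon to the dipole carbon would normally be tighter than the bond from oxygen. So it expected C2-C4 to be the shorter contact and O9-C5 the longer one. The forecaster reasoned that ring closure should release much energy, and that the transition state should therefore come early. For the barrier it weighed two things. The mismatched pairing should push the barrier up somewhat, it thought, while the cyano group on the dipole should pull it down.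

Enough of that. I go to the geometry. The optimised saddle point has the acetyl carbonyl group s-cis to the reacting double bond, its reacting atoms form a ring of five atoms, and it carries a single imaginary frequency of 418i cm-1. I take the carbon-carbon contact: the saddle point has C2-C4 at 2.20 Å at the transition state. The forecast of 2.20 Å for C2-C4 is exactly the calculated value and counts as a hit. Then the oxygen contact, which the optimised structure shows as O9-C5 at 2.32 Å. On that distance, the forecast of 2.40 Å for O9-C5 is 0.08 Å longer than the calculated value and counts as a hit.

How far have the bonds come? I need a convention: by bond order is meant the Wiberg bond order in the IAO basis, by charge the IAO charge, at B3LYP-D3(BJ)/def2-SVP. With it, C2-C4 stands at 30% of its change in bond order at the transition state, and O9-C5 stands at 23% of its change in bond order. I note the mean as well: on average the two forming bonds stand at 26% of their change in bond order. As for the course of the path, along the path the bonds change in one stage. Where does the saddle point lie along it? The blind forecast that the transition state would be early holds: this is an early transition state.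

What does reaching that shape cost each molecule? Here the energies begin, and I commit to a convention: energies are given in electronic energy at ωB97M-V/def2-TZVP//B3LYP-D3(BJ)/def2-SVP in the gas phase, unless something else is named, and a barrier is counted from the separated molecules. In the calculation, the electronic distortion energy of partner A at B3LYP-D3(BJ)/def2-SVP in the gas phase, 20.7 kcal/mol, is larger than that of partner B, 4.5 kcal/mol. Against this stands an electronic interaction energy of -15.5 kcal/mol between the two distorted partners at the transition state at B3LYP-D3(BJ)/def2-SVP in the gas phase.

Where does the path end? The calculation finds a reaction energy in electronic energy between the separate, relaxed molecules of the two sides at ωB97M-V/def2-TZVP//B3LYP-D3(BJ)/def2-SVP in the gas phase that comes to -50.2 kcal/mol.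

One question is left, the height of the climb. I get a barrier of 13.1 kcal/mol in electronic energy above the separated molecules at ωB97M-V/def2-TZVP//B3LYP-D3(BJ)/def2-SVP in the gas phase. Set beside it, the blind forecast of 12.0 kcal/mol for the barrier in electronic energy above the separated molecules at ωB97M-V/def2-TZVP//B3LYP-D3(BJ)/def2-SVP in the gas phase lies 1.1 kcal/mol under the calculated value and counts as a hit.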